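`C1CC(C2([S@H+:2][SiH2-:9])CC2)C1>>C1CC(C2([S:2][SiH3:9])CC2)C1`

`CC(C)(C)C1([S@@H+:2][SiH2-:9])CC1>>CC(C)(C)C1([S:2][SiH3:9])CC1`

One class holds both reactions shown: taken from left to right as drawn, either one is a shift of a hydrogen from sulfur to silicon in the Lewis adduct of a silylene with a single thiol molecule, the second half of the insertion into the S-H bond, computed in the gas phase.

Notes to self. Common to the cyclobutyl member and the tert-butyl member: a three-membered carbon ring, one of whose carbons carries sulfur S2, with silicon Si9 bonded to S2. On the left-hand side of each, S2 holds H2 and a formal positive charge, while Si9 holds two hydrogens and a formal negative charge. On the right-hand side of each stands a molecule with no formal charges: S2 has no hydrogen and Si9 has three, the former H2 among them. In both members the right-hand side has the new bond Si9-H2, and S2-H2 is gone. The one changed group sits on the ring carbon that carries S2, on both sides: a cyclobutyl group in the cyclobutyl member, a tert-butyl group in the tert-butyl member. The group is thus one carbon away from S2, and further off from Si9 and H2.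

Structures are not part of the comparison: reactants and products are those of B3LYP-D3(BJ)/def2-SVP, and so are the harmonic frequencies; either member's reaction energy is a difference between the reactant and the product, each at its lowest located minimum: right-hand side less left-hand side; the four reaction energies are computed at B3LYP-D3(BJ)/def2-SVP for the gas phase; lower means further towards the negative; at 1.0 kcal/mol or less apart, two reaction energies are too close to call; free energy is meant at 298.15 K, with each molecule as an ideal gas at 1 atm.

In electronic energy, -43.2 kcal/mol is computed as the reaction energy of the cyclobutyl member, -42.0 kcal/mol as that of the tert-butyl member; the two differ by 1.2 kcal/mol, with the cyclobutyl member the lower.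

For the reaction energy in free energy the calculation returns -41.7 kcal/mol for the cyclobutyl member and -41.3 kcal/mol for the tert-butyl member: a difference of 0.4 kcal/mol, too close to call.

The difference, the tert-butyl member's reaction energy less the cyclobutyl member's, is what a formal exchange would cost or give: the tert-butyl member's reaction forwards together with the cyclobutyl member's backwards.

From electronic energy to free energy, +1.5 kcal/mol is the shift of the cyclobutyl member's reaction energy and +0.7 kcal/mol that of the tert-butyl member's; the difference between the two changes by 0.8 kcal/mol, from +1.2 kcal/mol to +0.4 kcal/mol.

From 117 reactions of this class 123 pairs were formed and counted: the median sizes are 1.2 kcal/mol for the shift of a reaction energy and 0.6 kcal/mol for the change of a difference; in eight pairs out of ten the change stays at 1.3 kcal/mol or less; a lower member can be named in electronic energy in 60 pairs: in free energy the same member is lower in 30, the other in none, and the call is too close in 30; this pair is one of the pairs counted for the class.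

Given a further pair from this class, no correction is applied: the difference in electronic energy is taken over in free energy, and eight times out of ten that misses by 1.3 kcal/mol or less; the ranking is kept in 30 of 60 ranked pairs; a difference changes by 0.6 kcal/mol in the median, a reaction energy on its own shifts by 1.2 kcal/mol: at least twice as much; what is measured is the change of the kind of energy, not the error of the harmonic treatment.

Held against that rule, this pair's difference changes by 0.8 kcal/mol, within the rule's 1.3 kcal/mol; and a ranking is possible in electronic energy (the cyclobutyl member lower) but not in free energy.

How often such an estimate holds was counted on some computed cases of the class; for further cases it may hold less often.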